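Start with what hangs on the reacting atoms. The nitrone `CC(=O)/[CH:5]=[N+:8](/C)[O-:2]` carries an acetyl group on C5 and a methyl group on N8, and N8 stands between C5 and O2. The alkyne `CC(=O)OC[C:1]#[C:7]C` has a methyl group on C7 and an acetoxymethyl group on C1, with the ester oxygen on the methylene carbon next to C1.

Two new bonds have to form, one from C5 and one from O2, and the alkyne can meet the nitrone either way round. Path 2 joins C5 to C1 and O2 to C7: `CC(=O)/[CH:5]=[N+:8](/C)[O-:2].CC(=O)OC[C:1]#[C:7]C>>CC(=O)OC[C:1]1=[C:7](C)[O:2][N:8](C)[C@H:5]1C(C)=O`. Path 1 joins C5 to C7 and O2 to C1: `CC(=O)/[CH:5]=[N+:8](/C)[O-:2].CC(=O)OC[C:1]#[C:7]C>>CC(=O)OC[C:1]1=[C:7](C)[C@H:5](C(C)=O)[N:8](C)[O:2]1`. Either way a five-membered ring closes, C1 and C7 end up joined by a double bond, and C5-N8 drops to a single bond. For anyone drawing the product, the question is which alkyne carbon ends up on O2: the methyl-bearing C7 in path 2, the acetoxymethyl-bearing C1 in path 1.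

The forecaster reasoned that the acetyl group would make C5 the end of the nitrone where the decisive bond forms. The forecaster argued that the ester oxygen would pull electron density away from C1. It thought that C7 would be left slightly richer. The forecaster reasoned that the carbon-carbon bond should then form between C5 and C7, with the carbon-oxygen bond between O2 and C1. The forecaster judged that the acetoxymethyl group would be better placed beside O2 than beside C5. The forecaster expected that path 1 would have the lower barrier, and it guessed a figure for the gap.

Here the level is ωB97M-V/def2-TZVP//B3LYP-D3(BJ)/def2-SVP in the gas phase, energies are told in electronic energy and a barrier is measured from the separated molecules, save where something else is named. As to the two barriers, the blind forecast that path 1 would have the lower barrier does not hold: the barrier in electronic energy above the separated molecules at ωB97M-V/def2-TZVP//B3LYP-D3(BJ)/def2-SVP in the gas phase on path 1, 10.7 kcal/mol, is higher than that on path 2, 9.3 kcal/mol. The blind forecast of 1.5 kcal/mol for the gap by which path 1 would lie below the other, both barriers taken in electronic energy above the separated molecules at ωB97M-V/def2-TZVP//B3LYP-D3(BJ)/def2-SVP in the gas phase, came out 2.9 kcal/mol too large.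

In the calculation, the barrier in electronic energy above the separated molecules at ωB97M-V/def2-TZVP//B3LYP-D3(BJ)/def2-SVP in the gas phase of path 2 lies 1.4 kcal/mol below that of path 1. Path 2 is favoured over path 1, of the paths computed. On the product side, the reaction energy in electronic energy between the separate, relaxed molecules of the two sides at ωB97M-V/def2-TZVP//B3LYP-D3(BJ)/def2-SVP in the gas phase on path 1, -51.2 kcal/mol, is higher than that on path 2, -55.1 kcal/mol.

Now the saddle points themselves. By bond order is meant the Wiberg bond order in the IAO basis, at B3LYP-D3(BJ)/def2-SVP. On both paths the reacting atoms form a ring of five atoms at the transition state, and the carbonyl of the acetyl group on C5 is s-trans to the C5-N8 bond.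

The optimised structure on path 2 has C5-C1 at 2.17 Å and O2-C7 at 2.08 Å at the transition state of path 2. Along that path, C5-C1 has covered 34% of the way to its product bond order, and O2-C7 has covered 31% of the way to its product bond order.

Path 1 shows C5-C7 at 2.20 Å and O2-C1 at 2.05 Å at the transition state of path 1. There, C5-C7 has covered 34% of the way to its product bond order, and O2-C1 has covered 33% of the way to its product bond order. At the transition state of path 1, C5-C7 and O2-C1 are about equally far along. The transition state is early in both paths.

For comparison, the barrier in electronic energy above the separated molecules at B3LYP-D3(BJ)/def2-SVP in the gas phase on path 1, 6.0 kcal/mol, is higher than that on path 2, 4.7 kcal/mol.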